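What does the transition state of the step `c12c(c(c(N)cc2OC([C@H:3]([CH2:2]1)[O:4][C:5](=[O:7])C)(C)C)C#N)N1CCCC1>>C[C:5]([OH:7])=[O:4].N#Cc1c(N)cc2c(c1N1CCCC1)[CH:2]=[CH:3]C(C)(O2)C` look like, and how high does it stand?

The drawing shows a loss of acetic acid from an acetate.

The drawn reactant has a benzene ring fused to a six-membered ring that holds one oxygen atom. The benzene ring also carries an amino group, a cyano group and a pyrrolidine ring attached through its nitrogen. The reacting atoms form one chain: O7 is double-bonded to C5, C5 is single-bonded to O4, O4 is bonded to C3, and C3 is bonded to C2. C2 is a methylene carbon bonded to the benzene ring, and H2 is one of its two hydrogens. On its other side, C3 is bonded to the carbon bearing two methyl groups. The pyrrolidine nitrogen stands on the aromatic carbon next to the one that bears C2.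

Reading the two sides of the reaction gives the bond changes. O4-C3 and C2-H2 break, and O7-H2 forms. C5-O7 falls to a single bond, C5-O4 becomes double, and C3-C2 becomes a double bond. The acetate unit leaves as acetic acid, and the fused ring keeps a new double bond between C2 and C3.

Several questions are open. How long is O4-C3 at the saddle point? Does H2 stand nearer to C2 or nearer to O7?

The reactant has O4-C3 measuring 1.44 Å at the reactant end of the path and C2-H2 at 1.09 Å at the start of the path. The saddle point shows lengths of 1.29 Å for O7-H2 and 1.95 Å for O4-C3 and 1.32 Å for C2-H2. The acetic acid on the product side has O7-H2 at 0.98 Å at the product end of the path.

Lengths alone leave the bonds of the acetate unit and the ring untouched, so bond orders come next. Here GFN2-xTB yielded the bond orders, of Wiberg's kind. The two bonds to H2 are C2-H2 with a bond order of 0.43 at the saddle and O7-H2 with a bond order of 0.36. The bond that breaks at C3 is O4-C3 with a bond order of 0.36. The acetate unit holds C5-O7 with a bond order of 1.43 and C5-O4 with a bond order of 1.47. The ring bond between the two carbons appears as C3-C2 with a bond order of 1.33.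

That leaves the height of this structure.

The neural network potential OrbMol v2 supplied energies and coordinates. The potential mimics ωB97M-V with def2-TZVPD. A small network trained on like steps at the potential's target DFT level corrected each electronic energy.

Throughout, numbers mean gas-phase free energy (1 atm, 298 K, Grimme's treatment of low modes), counted from the path's first minimum. Reaching the transition state costs a 43.3 kcal/mol barrier. For the products, the computation returns a reaction energy that comes to 4.4 kcal/mol, from start to end of the path, with the products together as one complex. One initial conformer lies behind the barrier. The correction enters the electronic energy only, and the thermal terms are the potential's own.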